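In the ketene `C[C:7](C)=[C:1]=O`, two methyl groups sit on C7, which is double-bonded to the central carbon C1, and C1 bears a terminal oxygen. In the second ketene `CC(C(C)C)=[C:2]=[O:5]`, the central carbon C2 is double-bonded to the terminal oxygen O5, and its other neighbour, the carbon at the far end of the chain, bears a methyl group and an isopropyl group. On the product side stands one molecule, `C/C(C(C)C)=[C:2]1\[C:7](C)(C)[C:1](=O)[O:5]1`, and the whole step reads `C[C:7](C)=[C:1]=O.CC(C(C)C)=[C:2]=[O:5]>>C/C(C(C)C)=[C:2]1\[C:7](C)(C)[C:1](=O)[O:5]1`. The step drawn here, read from left to right, is a [2+2] cycloaddition of two ketenes to a 4-alkylidene beta-lactone (the diketene type). Two bonds form: C7-C2 joins the dimethyl-substituted end of one ketene to the central carbon of the other, and C1-O5 joins the central carbon of that same ketene to the oxygen of its partner. C7-C1 drops to a single bond, and C2-O5 drops to a single bond. The product holds a four-membered ring of one oxygen and three carbons. In this ring, C7 carries the two methyl groups and stands between C1 and C2, and O5 bridges C1 and C2. Outside the ring, C1 carries a carbon-oxygen double bond, and C2 carries a carbon-carbon double bond to the carbon with the methyl and isopropyl groups. By reaction energy is meant the difference between the separate, relaxed molecules of the two sides; one set of geometries, optimised at B3LYP-D3(BJ)/def2-SVP, serves both levels; all energies are electronic energies in the gas phase. This step's reaction energy reads -34.8 kcal/mol at B3LYP-D3(BJ)/def2-SVP and -28.4 kcal/mol at B3LYP-D3(BJ)/def2-TZVP: the reaction energy shifts by +6.4 kcal/mol. Within the class, over 134 counted steps, the median shift is +6.4 kcal/mol and eight of ten fall between +5.9 kcal/mol and +7.2 kcal/mol; not among those counted, this step lies inside that span. Given a further step of the class, its reaction energy at B3LYP-D3(BJ)/def2-SVP plus 6.4 kcal/mol stands for the one at B3LYP-D3(BJ)/def2-TZVP, with a margin of 0.8 kcal/mol, as far as that span reaches from the median; that margin is on the change of level alone. On this step -34.8 kcal/mol plus 6.4 kcal/mol gives -28.4 kcal/mol, which is the value computed at B3LYP-D3(BJ)/def2-TZVP to the tenth. B3LYP-D3(BJ)/def2-TZVP puts this step's reaction energy too high: on the same geometries ωB97M-V/def2-TZVP gives -36.3 kcal/mol.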